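The reactant `C=[C:1](/[C:7](C)=[CH:8]/C)[N:9](C)N` holds a chain of three carbon atoms, C1, C7 and C8, with the nitrogen atom N9 bonded to C1. C1 also carries an exocyclic methylene group, C7 a methyl group, and C8 a methyl group and one hydrogen atom. N9 bears a methyl group and an amino group. In the product `C=[C:1]1[C-:7](C)[C@@H:8](C)[N@@+:9]1(C)N` a new bond, N9-C8, forms, so a ring of four atoms closes: C1, C7, C8 and N9. As drawn, the product has a negative formal charge on C7 and a positive formal charge on N9, and C7-C8 drops to a single bond.

What would one expect of such a closure from the structures alone? The forecaster reasoned that the small ring and the separation of charge in a medium without solvent should place the product high above the reactant. It reasoned that C8 should offer a nucleophile no help, since its only carbon substituent is a methyl group. The forecaster thought that the methylene group at C1 could take up part of the negative charge on C7, and that the neighbouring positive nitrogen could give some electrostatic return. The forecaster also argued that the nitrogen lone pair would give up its conjugation with the double bond at C1 as N9 bonds to C8. From the costly product the forecaster inferred a product-like saddle point, where the new bond should be fairly short. The barrier was expected to be very high, and it should stand only slightly above the cost of the reaction itself.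

Now the picture at the saddle point, where the reacting atoms form the ring of four. The calculation gives an N9-C8 distance of 1.86 Å at the transition state. On that distance: the forecast of 2.00 Å for N9-C8 was 0.14 Å too long, which counts as a hit. For the electronic description, charges are IAO charges and bond orders are Wiberg bond orders in the IAO basis, at B3LYP-D3(BJ)/def2-SVP on the data set's geometries. The calculation gives an N9-C8 bond order of 0.57 at the transition state, and N9-C8 has made 65% of its change in bond order. Within the carbon chain it gives a C7-C8 bond order of 1.18 and a C1-C7 bond order of 1.35. On the character of this geometry: the saddle point is late.

How high is the climb? On the convention: what follows is electronic energy at B3LYP-D3/TZVP in the gas phase wherever nothing else is named, with each barrier counted from the reactant as the data set optimised it on its own. The RGD1 data set reports no path followed from this saddle point at a DFT level; it assigned the saddle point to this reaction with a trained classifier; the energies, at B3LYP-D3/TZVP, are the set's own, and the bond orders and charges are ours, at B3LYP-D3(BJ)/def2-SVP on the set's geometries. The calculation gives a barrier of 61.1 kcal/mol in electronic energy at B3LYP-D3/TZVP in the gas phase (above the reactant as the data set optimised it on its own). On this height: the blind forecast of 46.0 kcal/mol for the barrier in electronic energy at B3LYP-D3/TZVP in the gas phase (above the reactant as the data set optimised it on its own) was 15.1 kcal/mol too low. For the two sides set against each other, the calculation gives a 53.2 kcal/mol reaction energy in electronic energy at B3LYP-D3/TZVP in the gas phase (between the molecules of the two sides, each as the data set optimised it on its own). For the way back from the ring it gives a 7.9 kcal/mol reverse barrier in electronic energy at B3LYP-D3/TZVP in the gas phase (above the product as the data set optimised it on its own).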